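Read as drawn, `C[C@@]1(S(C)(=O)=O)C[C@@H:7]2[N:6]=[N:9][C@@:8]1(C)[N:2]=[N:5]2>>C[C@@]1(S(C)(=O)=O)C[CH:7]=[N:6][N:9]=[C:8]1C.[N:5]#[N:2]` puts a methyl group on C8 and a hydrogen on C7, with a methylene group next to C7 and, next to C8, a ring carbon that bears a second methyl group and a methylsulfonyl group. The step drawn here, read from left to right, is a retro-Diels-Alder loss of dinitrogen from the bicyclic adduct of an azine and an alkene. The reactant `C[C@@]1(S(C)(=O)=O)C[C@H:7]2[N:5]=[N:2][C@:8]1(C)[N:9]=[N:6]2` is a bicycle with C7 and C8 as its bridgeheads, joined by three bridges of two atoms each: N6 and N9, N2 and N5, and the two carbons just named. Each bridge of two nitrogens is drawn with a nitrogen-nitrogen double bond. Two bonds break, C8-N2 and N5-C7, and the bridge of N2 and N5 becomes dinitrogen, `[N:5]#[N:2]`, in which N2-N5 is a triple bond. The other product, `C[C:8]1=[N:9][N:6]=[CH:7]C[C@@]1(C)S(C)(=O)=O`, is a six-membered ring of C8, N9, N6, C7 and the two carbons of the remaining bridge. In this ring C8-N9 rises to a double bond. C7-N6 rises to a double bond as well, and N6-N9 drops to a single bond. Neither product has a bond between atoms that are unbonded in the reactant. One set of geometries, optimised at B3LYP-D3(BJ)/def2-SVP, serves both levels; each reaction energy is taken between the separate, relaxed molecules of the two sides; the energies are electronic, in the gas phase. This step's reaction energy is -41.0 kcal/mol at M06-2X/def2-TZVP and -38.6 kcal/mol at ωB97M-V/def2-TZVP, a shift of +2.4 kcal/mol. Over 538 counted steps of this class, the shift has its median at +2.1 kcal/mol; +1.8 kcal/mol to +2.5 kcal/mol holds eight of ten; this step, one of those counted, lies inside that span. For a further step of this class, its reaction energy at M06-2X/def2-TZVP plus 2.1 kcal/mol stands for the one at ωB97M-V/def2-TZVP, allowing 0.4 kcal/mol, as far as that span reaches from the median; such a margin covers the move from one level to the other and says nothing of the error left at the second. Applied to this step, the rule turns -41.0 kcal/mol into -38.9 kcal/mol (plus 2.1 kcal/mol); at ωB97M-V/def2-TZVP the calculation gives -38.6 kcal/mol, 0.3 kcal/mol away, inside the margin.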